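Start where the forecaster started. It could see the structures, it was told which bonds change, and it knew the level and the medium; it could not see a single number from the calculation. You sit in the same seat. Take the step as drawn: `O=[C:1]1[O:6][C@@H:2]2[CH:3]=[CH:7][C@@:9]1(F)[CH:4]=[C:5]2c1ccco1>>O=[C:1]=[O:6].F[c:9]1[cH:7][cH:3][cH:2][c:5](-c2ccco2)[cH:4]1`. The step drawn here, read from left to right, is a retro-Diels-Alder loss of carbon dioxide from the bicyclic adduct of a 2-pyrone and an alkyne.

What can you read off the drawing? The reactant holds a six-membered carbon ring with two double bonds. C1 and O6 form a bridge across it, from C9 to C2. C1 also carries the carbonyl oxygen, C9 carries the fluorine, and C5 carries the furan ring. Which bonds go? C9-C1 and C2-O6 break, the bridge leaves as carbon dioxide, and the ring that stays behind is a benzene ring bearing the fluorine and the furan ring.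

What would someone in that seat make of this? The forecaster reasoned that a benzene ring and a very stable small molecule would both be gained. It concluded that the step should release a great deal of energy, and that the transition state should therefore be early. How should the two breaking bonds differ? The forecaster thought that the fluorine on C9 would weaken C9-C1, so that bond should be stretched the more at the transition state. It expected C2-O6 to stay somewhat shorter there, since the ester oxygen should hold on more tightly until the ring had started to flatten. And the height of the climb? The forecaster judged that the ring would already be poised to react. It reasoned that the gain of the benzene ring should lower the transition state considerably, and that the fluorine and the furan ring should help to polarize the breaking bonds. From all this it guessed one figure for the barrier and one length for each bond.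

Now to the calculation. Energies are given in electronic energy at ωB97M-V/def2-TZVP//B3LYP-D3(BJ)/def2-SVP in the gas phase, unless something else is named, and a barrier is counted from the minimum at the reactant end of the path. How high is the climb? The calculation gives a barrier of 19.2 kcal/mol in electronic energy above the minimum at the reactant end of the path at ωB97M-V/def2-TZVP//B3LYP-D3(BJ)/def2-SVP in the gas phase. The blind forecast of 28.0 kcal/mol for the barrier in electronic energy above the minimum at the reactant end of the path at ωB97M-V/def2-TZVP//B3LYP-D3(BJ)/def2-SVP in the gas phase came out 8.8 kcal/mol too high. Across the whole step there is a reaction energy in electronic energy between the minima at the two ends of the path at ωB97M-V/def2-TZVP//B3LYP-D3(BJ)/def2-SVP in the gas phase that comes to -51.3 kcal/mol. The saddle point carries a single imaginary frequency of 639i cm-1, and the path runs in one stage.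

What about the bridge itself? The path opens with C9-C1 measuring 1.56 Å at the reactant end of the path and passes through C9-C1 measuring 1.79 Å at the transition state. The forecast of 2.20 Å for C9-C1 came out 0.41 Å too long. On the other side of the bridge, the optimised structures show C2-O6 measuring 1.46 Å at the reactant end of the path and C2-O6 measuring 1.89 Å at the transition state. The forecast of 2.05 Å for C2-O6 came out 0.16 Å too long. The guess that C9-C1 would be the more stretched bond and C2-O6 the shorter does not hold: it is the other way round.

Now look at the electrons shared in these bonds. The bond orders are of Wiberg's kind, in the IAO basis and the charges are IAO charges, at B3LYP-D3(BJ)/def2-SVP. The bridge is held by a bond order of 0.59 for C9-C1 at the transition state and a bond order of 0.48 for C2-O6. Inside the ring you find a bond order of 1.71 for C7-C3 and a bond order of 1.61 for C4-C5. Set against the whole change, C9-C1 stands at 32% of its change in bond order, and C2-O6 stands at 47% of its change in bond order. On average the two breaking bonds stand at 39% of their change in bond order. The blind forecast that the transition state would be early holds: the saddle point is early.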